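`Clc1cccc([C:6]([CH:10]=[C:8]=[O:1])=[O:5])c1.C[C:7]#[CH:3]`

A meta-chlorophenyl group sits on the ketone carbon C6, and a methyl group sits on the alkyne carbon C7, in the reaction as drawn: `Clc1cccc([C:6]([CH:10]=[C:8]=[O:1])=[O:5])c1.C[C:7]#[CH:3]>>C[c:7]1[o:5][c:6](-c2cccc(Cl)c2)[cH:10][c:8](=[O:1])[cH:3]1`. The step drawn here, read from left to right, is a [4+2] cycloaddition of an alpha-oxoketene with an alkyne to a 4H-pyran-4-one.

Two molecules stand on the left. The first, `[O:1]=[C:8]=[CH:10][C:6](=[O:5])c1cccc(Cl)c1`, is built on the chain O5, C6, C10, C8, O1, with the ketone at one end of it and the ketene at the other; C8 is the central carbon of the ketene. The second, `[CH:3]#[C:7]C`, is propyne, whose terminal carbon C3 bears one hydrogen. One molecule stands on the right: `C[c:7]1[cH:3][c:8](=[O:1])[cH:10][c:6](-c2cccc(Cl)c2)[o:5]1`, a six-membered ring that contains one oxygen atom, O5.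

Two bonds are new on the product side. O5-C7 forms between the ketone oxygen and the methyl-bearing alkyne carbon, and C8-C3 forms between the ketene carbon and the hydrogen-bearing alkyne carbon. None of the bonds of the two reactants is drawn as broken outright. The ketone bond O5-C6 drops to a single bond, while C6-C10 rises to a double bond. C10-C8 drops to a single bond. The triple bond C7-C3 drops to a double bond. In the ring, O5 stands between C6 and C7, and C8 stands between C10 and C3.

The class is one in which two molecules become one; both reaction energies are taken between the separate, relaxed molecules of the two sides, the reactant side's energy being taken off the product side's; a single level serves throughout, B3LYP-D3(BJ)/def2-SVP in the gas phase, for geometries and harmonic frequencies too; 298.15 K, every species an ideal gas at 1 atm. This step's reaction energy: -63.7 kcal/mol in electronic energy, -46.0 kcal/mol in free energy; the correction is +17.7 kcal/mol. The entropy term alone comes to +13.7 kcal/mol: the product is one molecule where two moved and turned freely, and that motion is now vibration; the rest of the correction, +4.0 kcal/mol, is zero-point energy and thermal enthalpy. Across all classes, over 22,021 computed steps in which two molecules become one (none larger than 28 non-hydrogen atoms), the corrections centre on a median of +18.1 kcal/mol, with four in five between +16.1 kcal/mol and +19.7 kcal/mol; for a step whose class is not counted, that gives: electronic reaction energy plus 18.1 kcal/mol, margin 2.0 kcal/mol. That margin comes from the classes counted, most of them cycloadditions, and does not hold for every class: many steps that join two molecules add only about 15 kcal/mol. The 277 steps counted for this class have their median correction at +18.8 kcal/mol, and four in five of the corrections lie between +17.5 kcal/mol and +20.1 kcal/mol; this step lies inside that range. To estimate the reaction energy in free energy of a further step of this class, add 18.8 kcal/mol to its electronic reaction energy and allow 1.3 kcal/mol (how far that range reaches from its median); neither margin says how accurate a reaction energy is at this level: each measures the spread of the correction. The coarser rule, worked on this step, gives -45.6 kcal/mol where the calculation has -46.0 kcal/mol: 0.4 kcal/mol apart, inside the coarser rule's margin of 2.0 kcal/mol. The class's rule, worked likewise: -63.7 kcal/mol plus 18.8 kcal/mol gives -44.9 kcal/mol, 1.1 kcal/mol from the computed -46.0 kcal/mol, inside the class's margin of 1.3 kcal/mol; the nearer estimate is the coarser one.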